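Which groups sit on the reacting atoms? In the reactant, `N#CCS[C:9]([O:1][CH2:2][CH:7]=[CH2:5])=[S:6]`, C9 carries O1, a double bond to S6, and a further sulfur atom that bears the cyanomethyl group. O1 carries an allyl chain: C2 is its methylene next to oxygen, C7 its central methine, and C5 the methylene end, joined to C7 by a double bond. The product is `N#CCS[C:9](=[O:1])[S:6][CH2:5][CH:7]=[CH2:2]`.

The step drawn here, read from left to right, is a concerted [3,3] rearrangement of an O-allylic thiono compound to the S-allylic thiolo compound.

Which bonds change, and between which atoms? S6-C5 forms and O1-C2 breaks. C9-O1 rises to a double bond, and S6-C9 drops to a single bond. In the allyl chain, C2-C7 rises to a double bond and C7-C5 drops to a single bond. At the saddle point the reacting atoms form a ring of six atoms, with a chair shape.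

What does each end of the chain bear in the product? C5 is now a methylene on S6, and C2 is the new methylene end of the alkene. C9 is a carbonyl carbon with two sulfur atoms on it.

Geometries from B3LYP-D3(BJ)/def2-SVP; on them electronic energies in the gas phase, barriers from the reactant at its lowest located minimum. This step's barrier is 22.3 kcal/mol at B3LYP-D3(BJ)/def2-SVP and 21.2 kcal/mol at B3LYP-D3(BJ)/def2-TZVP: it moves by -1.1 kcal/mol. Over 201 steps of the class, computed alike, that change has a median of -1.4 kcal/mol; its middle eight tenths run from -2.1 kcal/mol to -0.8 kcal/mol: this step lies inside that span. The barrier at B3LYP-D3(BJ)/def2-TZVP of a next step computed alike is estimated by its barrier at B3LYP-D3(BJ)/def2-SVP with the class's median added, give or take 0.7 kcal/mol: eight of ten or more of the counted steps lay inside. If nothing is added, this step's barrier at B3LYP-D3(BJ)/def2-SVP is 1.1 kcal/mol off the one at B3LYP-D3(BJ)/def2-TZVP; with the median added the sum reads 20.9 kcal/mol and misses by 0.3 kcal/mol: within the allowance. None of the 201 steps counted is this step.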